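`C[n:8]1[n:5][n:3][c:6](CC(F)F)[n:1]1`

What has to happen to C6-N3 and N8-N5 in `C[n:8]1[n:5][n:3][c:6](CC(F)F)[n:1]1>>C[N-:8][N+:1]#[C:6]CC(F)F.[N:5]#[N:3]`, and which molecules stand on each side?

The step drawn here, read from left to right, is a loss of dinitrogen from a 2-substituted tetrazole to a nitrile imine.

The left side holds one molecule, `C[n:8]1[n:5][n:3][c:6](CC(F)F)[n:1]1`, a neutral five-membered ring of four nitrogen atoms and one carbon atom. The right side holds two molecules, the open chain `C[N-:8][N+:1]#[C:6]CC(F)F` and dinitrogen, `[N:5]#[N:3]`. Two bonds of the ring break, C6-N3 and N8-N5, and the drawing shows no new bond between atoms that stood apart on the left. With these two gone, N5 and N3 have no partner but each other, and they depart as the dinitrogen molecule. N5-N3 is a triple bond on the right. C6-N1 is a triple bond on the right as well, within the chain. N8 bears a methyl group, and C6 bears a difluoroethyl group whose two fluorine atoms share the terminal carbon. The chain carries two formal charges, negative on N8 and positive on N1. The ring as drawn carries none, and neither does dinitrogen.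

Geometries, harmonic frequencies and energies are all computed at B3LYP-D3(BJ)/def2-SVP in the gas phase; each reaction energy is the difference between the separate, relaxed molecules of the two sides: what the product side has, less what the reactant side has; in this class one molecule becomes two. The electronic reaction energy of this step, 28.5 kcal/mol, becomes 23.1 kcal/mol with zero-point energy: the correction amounts to -5.4 kcal/mol. The correction is a change in zero-point energy, the energy that every vibration keeps even at absolute zero: one molecule ends as two, so some vibrations have turned into free motion, and the product side holds less zero-point energy. Over all 8,144 computed steps in which one molecule becomes two, whatever their class, none larger than 24 non-hydrogen atoms, the corrections have their median at -3.8 kcal/mol; -5.0 kcal/mol to -2.4 kcal/mol holds four in five; where no class is known, take 3.8 kcal/mol off the electronic reaction energy and keep a margin of 1.4 kcal/mol. Set apart as this class, 274 counted steps show a median correction of -5.2 kcal/mol, with -5.4 kcal/mol to -4.8 kcal/mol for four in five; the step told here stands at the lower end of that range. The finer rule puts the reaction energy with zero-point energy of a further step of the class at its electronic reaction energy less 5.2 kcal/mol, margin 0.4 kcal/mol (how far that range reaches from its median); what the margin covers is the correction's spread, not the error of a reaction energy. Worked on this step, the rule by the count of molecules gives 24.7 kcal/mol; computed: 23.1 kcal/mol; 1.6 kcal/mol apart, outside the count's margin of 1.4 kcal/mol. By the class's rule the estimate is 28.5 kcal/mol less 5.2 kcal/mol, or 23.3 kcal/mol: a gap of 0.2 kcal/mol to the computed 23.1 kcal/mol, inside that rule's margin of 0.4 kcal/mol; on this step the class's rule is the closer of the two.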